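Which bonds have to be made and broken to get from one side to the other of `CC(=O)OC[C:6]#[N+:5][N-:8][C:2](C)=[O:4]>>CC(=O)OC[c:6]1[o:4][c:2](C)[n:8][n:5]1`?

The step drawn here, read from left to right, is a ring closure of an N-acyl nitrile imine to a 1,3,4-oxadiazole.

The bond to be made is C6-O4, and the drawing has no bond that breaks outright. C2-O4 is a double bond in the reactant and drops to a single bond in the product. N8-C2 is a single bond in the reactant and rises to a double bond. C6-N5 is a triple bond in the reactant and a double bond in the drawn ring. Now look at each molecule. The reactant is an open chain with two formal charges, plus on N5 and minus on N8, and these two nitrogens are directly bonded. C6 is the carbon of the triple bond, and its other neighbour is a methylene carbon carrying an acetate ester group through oxygen. C2 is the acyl carbon on N8, with O4 as its carbonyl oxygen and a methyl group as its third partner. The product is a neutral molecule with a five-membered ring, running C6, O4, C2, N8, N5 and back to C6.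

All energies are electronic energies in the gas phase; the two levels differ in how the energy is computed, not in the structures: the geometries are those of B3LYP-D3(BJ)/def2-SVP; by reaction energy is meant the difference between the reactant and the product, each at its lowest located minimum. For this step the calculation gives a reaction energy of -39.5 kcal/mol at M06-2X/def2-TZVP and of -42.7 kcal/mol at ωB97M-V/def2-TZVP; the shift is -3.2 kcal/mol. Among the 134 steps counted for this class, the median shift is -3.3 kcal/mol, with eight of ten between -3.6 kcal/mol and -3.1 kcal/mol; among those counted, this step lies inside that span. On a further step of the class, take 3.3 kcal/mol off its reaction energy at M06-2X/def2-TZVP to estimate the one at ωB97M-V/def2-TZVP, usually to within 0.3 kcal/mol, as far as that span reaches from the median; such a margin covers the move from one level to the other and says nothing of the error left at the second. On this step: -39.5 kcal/mol less 3.3 kcal/mol gives -42.8 kcal/mol, against -42.7 kcal/mol at ωB97M-V/def2-TZVP; the difference, 0.1 kcal/mol, is inside the margin.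

How often such an estimate holds was counted on some computed cases of the class; for further cases it may hold less often.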